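`CC(=O)/[CH:1]=[N+:8](/C)[O-:9].N#CC[CH:2]=[CH2:7]`

Start with the bonds. C1-C7 forms. O9-C2 forms. Those are the two new bonds, and they join the two molecules into a ring.

Now the molecules themselves. One partner is `CC(=O)/[CH:1]=[N+:8](/C)[O-:9]`. C1 bears the acetyl group and is drawn with a double bond to N8. N8 carries a methyl group and a formal positive charge. O9 sits on N8 with a formal negative charge. The other partner is `N#CC[CH:2]=[CH2:7]`. C7 is the methylene end of its double bond. C2 is the inner carbon and holds the chain that runs to the cyano group.

I write down the product: `CC(=O)[C@@H:1]1[N:8](C)[O:9][C@@H:2](CC#N)[CH2:7]1`. The ring in it has five members, and I walk round it: C1, N8, O9, C2, C7, back to C1. The formal charges are gone. C1-N8 drops to a single bond. C7-C2 drops to a single bond as well. The whole change is `CC(=O)/[CH:1]=[N+:8](/C)[O-:9].N#CC[CH:2]=[CH2:7]>>CC(=O)[C@@H:1]1[N:8](C)[O:9][C@@H:2](CC#N)[CH2:7]1`.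

At the saddle point the reacting atoms form a ring of five atoms, and the arrangement is endo, with the acetyl carbonyl group s-trans to the C1-N8 double bond.

What is open? How high is the climb? Where on the path does the transition state lie? Which of the two new bonds has come further there? Do the bonds change in one go or in separate stages?

I need conventions before any number. For the energies, the level is B3LYP-D3(BJ)/def2-SVP in the gas phase and the energies are given in electronic energy, unless something else is named; a barrier is counted from the complex of the two partners. For the bonds, by bond order is meant the Wiberg bond order in the IAO basis.

I begin at the reactant end and look at the two gaps that have to close. The computed path has this point: 4% into the stretch of the path in which the bonds change, the electronic energy at B3LYP-D3(BJ)/def2-SVP in the gas phase stands at 5.7 kcal/mol above the complex of the two partners; C1-C7 is 2.71 Å long (bond order 0.06), O9-C2 is 2.54 Å long (0.06).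

Next I go to the top. In the calculation, the transition state comes at 52% of the stretch of the path in which the bonds change. On its character, judged by how far the bond changes have come, the transition state is central.

How high is that top? The path's own level yields a barrier of 17.5 kcal/mol in electronic energy above the complex of the two partners at B3LYP-D3(BJ)/def2-SVP in the gas phase. A single-point energy on the same geometry yields a barrier of 20.0 kcal/mol in electronic energy above the complex of the two partners at ωB97M-V/def2-TZVP//B3LYP-D3(BJ)/def2-SVP in the gas phase.

Now the pair of new bonds at the top. Here C1-C7 and O9-C2 are about equally far along at the transition state. For the midpoints of the two changes, C1-C7 is half changed at 56% of the stretch of the path in which the bonds change, and O9-C2 is half changed at 59% of that stretch. On the question of stages, along the path the bonds change in one stage.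

What remains is the product end. I look at the same two contacts once again, and at the energy against the complex. There, 97% into the stretch of the path in which the bonds change, the electronic energy at B3LYP-D3(BJ)/def2-SVP in the gas phase stands at 10.4 kcal/mol below the complex of the two partners; C1-C7 is 1.62 Å long (bond order 0.92), O9-C2 is 1.57 Å long (0.86).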